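Bonds to make and break, read off the labels in `O=[C:8]([CH:2]=[N+:4]=[N-:1])[CH2:9]Cc1cccc(F)c1>>[N:1]#[N:4].O=[C:8]=[CH:2][CH2:9]Cc1cccc(F)c1`: C9-C2 forms, C9-C8 breaks, C2-N4 breaks. As drawn, from left to right, this step is a Wolff rearrangement. On the left stands one molecule, the diazo ketone `[N-:1]=[N+:4]=[CH:2][C:8](=O)[CH2:9]Cc1cccc(F)c1`. C8 is its carbonyl carbon, doubly bonded to oxygen, with two carbon neighbours, C2 and C9. C2 carries one hydrogen and the diazo group, in which N4 bears the formal plus charge and the terminal N1 the formal minus charge. C9 is a methylene carbon joined to a further methylene, and that one bears a benzene ring with fluorine meta to the chain. On the right stand two molecules: dinitrogen `[N:1]#[N:4]`, made of N1 and N4 alone, and the ketene `O=[C:8]=[CH:2][CH2:9]Cc1cccc(F)c1`. N4-N1 is drawn double in the diazo group and triple in dinitrogen, which carries no formal charges. In the ketene, C8 has just two neighbours, the oxygen and C2, and C8-C2 rises to a double bond. C9 passes from C8 to C2 and takes its chain with it, so C2 ends up bonded to hydrogen, C8 and C9. The comparison is of electronic energies in the gas phase; one set of geometries, optimised at B3LYP-D3(BJ)/def2-SVP, serves both levels; reaction energies are differences between the separate, relaxed molecules of the two sides. This step's reaction energy reads -20.8 kcal/mol at B3LYP-D3(BJ)/def2-SVP and -26.9 kcal/mol at B3LYP-D3(BJ)/def2-TZVP: the reaction energy shifts by -6.1 kcal/mol. Among the 110 steps counted for this class, the median shift is -5.9 kcal/mol and eight of ten fall between -6.4 kcal/mol and -5.3 kcal/mol; among those counted, this step lies inside that span. For a further step of this class, the estimate of the reaction energy at B3LYP-D3(BJ)/def2-TZVP is the value at B3LYP-D3(BJ)/def2-SVP less 5.9 kcal/mol, with a margin of 0.6 kcal/mol, as far as that span reaches from the median; the margin tells how well the one level can stand in for the other in this class, not how accurate either is. For this step the rule yields -20.8 kcal/mol less 5.9 kcal/mol, that is -26.7 kcal/mol, where B3LYP-D3(BJ)/def2-TZVP gives -26.9 kcal/mol; the difference, 0.2 kcal/mol, is inside the margin.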